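`O=[CH:3][CH2:6]O.C[C:5](N)=[O:2]`

What sits at the reacting atoms? In glycolaldehyde, C3 is the aldehyde carbon, bearing a hydrogen and a carbonyl oxygen, and next to it stands C6, a methylene carbon with a hydroxyl group. In acetamide, C5 is the carbonyl carbon, bearing a methyl group and an amino group, and O2 is its carbonyl oxygen. The reaction as drawn is `O=[CH:3][CH2:6]O.C[C:5](N)=[O:2]>>C[C@:5](N)([O:2][CH:3]=O)[CH2:6]O`.

What changes in this step is this: a carbon-carbon bond forms, a carbon-oxygen bond forms, a carbon-carbon bond breaks and a carbon-oxygen double bond becomes a single bond; the class of this step holds steps that start from two molecules, taken from a public data set and computed anew, that share one pattern of such changes with it. The class takes in which changing bonds share an atom and leaves out all else in a structure; in size the members go up to 10 non-hydrogen atoms.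

Which labelled atoms do these changes join and part? C6-C3 breaks and C6-C5 forms: the hydroxymethyl group of the aldehyde changes partner, from C3 to C5. C3-O2 forms, which ties the amide oxygen to the aldehyde carbon, and C5-O2 drops to a single bond.

Which atoms take part at the saddle point? C3, C6, C5 and O2 form a ring of four atoms in the transition state, and each side of that ring is one of the four bonds just named.

What is new in the product? C5 is now a saturated carbon with four different groups: methyl, amino, hydroxymethyl and a formyloxy group attached through O2. It is drawn as a stereocentre with one configuration. C3 is now the carbon of a formate ester.

B3LYP-D3(BJ)/def2-SVP for energies, geometries and harmonic frequencies alike, ideal gases at 298.15 K and 1 atm each; in this class two molecules meet at the saddle point, and barriers count from the separated molecules. A Gibbs free energy of activation adds to the electronic barrier the changes in zero-point energy, thermal enthalpy and, times minus the temperature, entropy. This step's barrier: 60.1 kcal/mol in electronic energy, 75.7 kcal/mol in free energy; the correction is +15.6 kcal/mol. Taken alone the entropy term amounts to +15.4 kcal/mol; joining two freely moving molecules into one unit at the saddle point trades translation and rotation for vibration. Among 72 steps of this class the correction runs from +11.1 kcal/mol to +15.2 kcal/mol in four cases of five, with +13.2 kcal/mol as its median; the step told here lies over that range. Adding 13.2 kcal/mol to the electronic barrier of each of these steps gave the one in free energy to within 2.1 kcal/mol in at least four cases in five: the margin to keep. Here: 60.1 kcal/mol plus 13.2 kcal/mol makes 73.3 kcal/mol, against 75.7 kcal/mol computed: 2.4 kcal/mol apart, outside the margin.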